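`CC(=O)[C:4]1=[CH:9][S:8][C:3](C)(C)[CH:5]=[CH:2]1`

Two methyl groups sit on C3 and an acetyl group sits on C4 in the step `CC(=O)[C:4]1=[CH:9][S:8][C:3](C)(C)[CH:5]=[CH:2]1>>CC(=O)/[C:4]([CH:9]=[S:8])=[CH:2]/[CH:5]=[C:3](C)C`. The step drawn here, read from left to right, is a six-electron ring opening of a 2H-thiopyran, in which the bond from sulfur to the saturated ring carbon breaks, to an open-chain thiocarbonyl compound with a cis middle double bond. The molecule on the left is a six-membered ring of S8, C9, C4, C2, C5 and C3. In this ring, sulfur S8 is bonded to C9 and to C3, while C3 links S8 with C5. Each of C9, C2 and C5 carries one hydrogen, and C4 carries no hydrogen. The molecule on the right is an open chain of the same six atoms, with S8 at one end and C3 at the other. S8 is terminal there and bonded to C9 alone, which makes C9 the carbon of the thiocarbonyl group. C4 is the branch point of the product, bonded to C9, to C2 and to the acetyl carbonyl carbon. The S8-C3 bond is gone on the product side. No pair of atoms that stood apart in the ring is newly bonded. S8-C9 rises to a double bond, and so do C3-C5 and C2-C4. C5-C2 drops to a single bond, and so does C4-C9. The energies are electronic, in the gas phase; the geometries come from B3LYP-D3(BJ)/def2-SVP and stay the same at both levels; reaction energies are differences between the reactant and the product, each at its lowest located minimum. This step's reaction energy is 21.1 kcal/mol at M06-2X/def2-TZVP and 22.5 kcal/mol at ωB97M-V/def2-TZVP: a shift of +1.4 kcal/mol. Within the class, over 290 counted steps, the shift has a median of +1.4 kcal/mol, eight of ten from +0.8 kcal/mol to +1.7 kcal/mol; this step is among those counted and lies inside that span. On a further step of the class, the reaction energy at ωB97M-V/def2-TZVP is estimated as the one at M06-2X/def2-TZVP plus 1.4 kcal/mol, usually to within 0.6 kcal/mol, as far as that span reaches from the median; the margin is on the shift between the two levels alone, not on how accurate either level is. Worked on this step, 21.1 kcal/mol plus 1.4 kcal/mol makes 22.5 kcal/mol: the value at ωB97M-V/def2-TZVP, to the tenth.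

How often such an estimate holds was counted on some computed cases of the class; for further cases it may hold less often.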